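`[H]/N=[C:4](\C)[O:7][CH:9](C)[OH:2]`

Notes to self on this step. C4 carries a methyl group and O7, and it is doubly bonded to a nitrogen that bears one hydrogen. O7 links C4 to C9. C9 carries a methyl group, a hydrogen and the hydroxyl oxygen O2. The step as drawn: `[H]/N=[C:4](\C)[O:7][CH:9](C)[OH:2]>>C[CH:9]=[O:7].[H]/N=[C:4](\C)[OH:2]`.

Reading the two sides against each other, O2 ends up on C4 and keeps its hydrogen, while O7 stays on C9. So C4-O7 breaks, C4-O2 forms, C9-O2 breaks, and C9-O7 rises to a double bond. The molecule comes apart into two fragments. At the saddle point the reacting atoms C4, O7, C9 and O2 form a ring of four atoms.

The saddle point and the minima on both sides were optimised at B3LYP-D3(BJ)/def2-SVP. The two other levels, M06-2X/def2-TZVP and ωB97M-V/def2-TZVP, are single points on those geometries. How high is this saddle point? How far does the number differ from level to level? The level is B3LYP-D3(BJ)/def2-SVP in the gas phase and the energies are given in electronic energy, unless something else is named; a barrier is counted from the minimum at the reactant end of the path.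

For this four-membered saddle point, the calculation gives a barrier in electronic energy above the minimum at the reactant end of the path at B3LYP-D3(BJ)/def2-SVP in the gas phase that comes to 69.5 kcal/mol. The first single point yields a barrier in electronic energy above the minimum at the reactant end of the path at M06-2X/def2-TZVP//B3LYP-D3(BJ)/def2-SVP in the gas phase that comes to 71.7 kcal/mol. The second single point comes out with a barrier in electronic energy above the minimum at the reactant end of the path at ωB97M-V/def2-TZVP//B3LYP-D3(BJ)/def2-SVP in the gas phase that comes to 68.6 kcal/mol.

Now the two ends of the path, with the two fragments on the product side. The step has a reaction energy in electronic energy between the minima at the two ends of the path at B3LYP-D3(BJ)/def2-SVP in the gas phase that comes to 11.7 kcal/mol. The first single point yields a reaction energy in electronic energy between the minima at the two ends of the path at M06-2X/def2-TZVP//B3LYP-D3(BJ)/def2-SVP in the gas phase that comes to 13.4 kcal/mol. The second one comes out with a reaction energy in electronic energy between the minima at the two ends of the path at ωB97M-V/def2-TZVP//B3LYP-D3(BJ)/def2-SVP in the gas phase that comes to 11.6 kcal/mol.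

Back to the barrier, with the single points in the same order. What is the shift of each one against the level of the geometry? For the first, set against B3LYP-D3(BJ)/def2-SVP, M06-2X/def2-TZVP//B3LYP-D3(BJ)/def2-SVP raises the barrier, counted from the minimum at the reactant end of the path, by 2.2 kcal/mol, both in electronic energy in the gas phase. For the second, set against B3LYP-D3(BJ)/def2-SVP, ωB97M-V/def2-TZVP//B3LYP-D3(BJ)/def2-SVP moves the barrier, counted from the minimum at the reactant end of the path, by 0.9 kcal/mol, which counts as about the same, both in electronic energy in the gas phase.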